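Begin with what the forecaster could see, and what not. It had the drawn structures, the bonds that change, the level and the medium, and it had no number of the calculation. You have the same structures in front of you: `CC[CH:5]=[C:9]=O.CC(C)C=[C:3]=[O:6]>>CC[C@@H:5]1[C:9](=O)[O:6]/[C:3]1=C/C(C)C`. As drawn, from left to right, this step is a [2+2] cycloaddition of two ketenes to a 4-alkylidene beta-lactone (the diketene type). Partner A is `CC[CH:5]=[C:9]=O`, which bears C5 and C9, and partner B is `CC(C)C=[C:3]=[O:6]`, which bears C3 and O6. The product as drawn carries a four-membered ring. C5-C3 and C9-O6 are the two new bonds.

What would you reason from that alone? The forecaster reasoned that the terminal carbon C5 of partner A would attack C3. It expected C5 to act as the nucleophilic end of its double bond and C3 as the electrophilic site of partner B. O6 should then swing toward C9 to close the ring. The forecaster thought the two bonds would form in one event, with the oxygen committing only once charge had built up at C9. It expected C5-C3 to stop short of a full bond at the transition state and C9-O6 to be the longer distance. The forecaster concluded that the transition state would be central overall. And the energy? The forecaster reasoned that two cumulenes would have to distort and twist out of their linear geometry. It expected that cost to show in the barrier above the complex of the two partners, with neither alkyl group strongly activating.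

Now to the calculation, and to the geometry first. What stands at the top of the path? The saddle point has a single imaginary frequency of 302i cm-1. How long is the carbon-carbon bond there? The optimised structure has C5-C3 at 1.64 Å at the transition state. The forecast of 2.05 Å for C5-C3 came out 0.41 Å too long. And the carbon-oxygen bond? You read C9-O6 at 2.42 Å in the same structure. The forecast of 2.50 Å for C9-O6 came out 0.08 Å too long, which counts as a hit. For scale, the path ends with C5-C3 at 1.51 Å at the product end of the path and C9-O6 at 1.39 Å.

How far have the two bonds come at the saddle point? First a word on terms: the bond orders are of Wiberg's kind, in the IAO basis and the charges are IAO charges, at B3LYP-D3(BJ)/def2-SVP. The calculation finds a C5-C3 bond order of 0.73 at the transition state and a C9-O6 bond order of 0.15. Read as progress, C5-C3 has covered 74% of the way to its product bond order, and C9-O6 has covered 15% of the way to its product bond order. On average the two forming bonds stand at 44% of their change in bond order. The blind forecast that the transition state would be central holds: the transition state is central.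

Then the energies. Barriers are counted from the complex of the two partners; unless something else is named they are given in electronic energy with zero-point energy, in the gas phase, at ωB97M-V/def2-TZVP//B3LYP-D3(BJ)/def2-SVP. What does it cost to bend each partner into shape? The electronic distortion energy of partner B at B3LYP-D3(BJ)/def2-SVP in the gas phase, 34.2 kcal/mol, is larger than that of partner A, 13.7 kcal/mol. And the attraction between the two? The 13.7 kcal/mol of electronic energy to distort partner A, the 34.2 kcal/mol of electronic energy to distort partner B and the electronic interaction energy of -29.2 kcal/mol between them add up to the barrier of 18.7 kcal/mol in electronic energy above the separated molecules at B3LYP-D3(BJ)/def2-SVP in the gas phase. For the step as a whole, the calculation gives a 25.3 kcal/mol barrier in electronic energy with zero-point energy above the complex of the two partners at ωB97M-V/def2-TZVP//B3LYP-D3(BJ)/def2-SVP in the gas phase. The blind forecast of 24.0 kcal/mol for the barrier in electronic energy with zero-point energy above the complex of the two partners at ωB97M-V/def2-TZVP//B3LYP-D3(BJ)/def2-SVP in the gas phase came out 1.3 kcal/mol too low, which counts as a hit.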